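The bonds to make and to break are read off the reaction as drawn, `C=CC[N+:8](=[CH2:3])[O-:7].CC/[CH:6]=[CH:4]/C=O>>C=CC[N:8]1[CH2:3][C@H:4](C=O)[C@@H:6](CC)[O:7]1`. As drawn, from left to right, this step is a 1,3-dipolar cycloaddition of a nitrone to an alkene. C3-C4 and O7-C6 are the two new bonds on the product side. No bond is lost outright: C3-N8 drops to a single bond, and C4-C6 drops to a single bond. The nitrone, `C=CC[N+:8](=[CH2:3])[O-:7]`, has a nitrogen, N8, with a formal positive charge; N8 holds an allyl group, a double bond to the methylene end C3, and a single bond to O7, which bears the formal negative charge. The alkene, `CC/[CH:6]=[CH:4]/C=O`, is an unsaturated aldehyde with its double bond drawn trans: C4 carries the formyl group and one hydrogen, and C6 carries the ethyl group and one hydrogen. The product, `C=CC[N:8]1[CH2:3][C@H:4](C=O)[C@@H:6](CC)[O:7]1`, is one molecule with a five-membered ring, made up of N8, C3, C4, C6 and O7 in that order, with the formyl group on C4 and the ethyl group on C6. The formal charges of the nitrone are gone from N8 and O7. C4 and C6 are stereocentres, each drawn with a defined configuration. By reaction energy is meant the difference between the separate, relaxed molecules of the two sides; the two levels differ in how the energy is computed, not in the structures: the geometries are those of B3LYP-D3(BJ)/def2-SVP; the energies are electronic, in the gas phase. The reaction energy of this step is -28.0 kcal/mol at B3LYP-D3(BJ)/def2-SVP, -32.9 kcal/mol at ωB97M-V/def2-TZVP: a shift of -4.9 kcal/mol. Over 482 counted steps of this class, the shift has a median of -3.8 kcal/mol, eight of ten from -6.0 kcal/mol to -2.4 kcal/mol; among those counted, this step lies inside that span. As to a further step of the class, the reaction energy at ωB97M-V/def2-TZVP is estimated as the one at B3LYP-D3(BJ)/def2-SVP less 3.8 kcal/mol; 2.2 kcal/mol is the margin, as far as that span reaches from the median; such a margin covers the move from one level to the other and says nothing of the error left at the second. Worked on this step, -28.0 kcal/mol less 3.8 kcal/mol makes -31.8 kcal/mol, where ωB97M-V/def2-TZVP gives -32.9 kcal/mol, 1.1 kcal/mol away, inside the margin.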